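The question is how high the barrier of `FC(F)c1ccc([C:7]#[N+:4][S-:8])cc1.Cl[C:5]#[CH:6]>>FC(F)c1ccc(-[c:7]2[n:4][s:8][c:5](Cl)[cH:6]2)cc1` stands, how long the two forming bonds are at the transition state, and where that transition state lies along the path.

Seeing the structures, the forecaster reasoned that the ring closure should be strongly exothermic and that this should pull the transition state toward the early side with long forming bonds. As drawn, from left to right, this step is a 1,3-dipolar cycloaddition of a nitrile sulfide to an alkyne. Here partner A is `FC(F)c1ccc([C:7]#[N+:4][S-:8])cc1`, which bears N4, C7 and S8, and partner B is `[CH:6]#[C:5]Cl`, which bears C5 and C6.

The drawing of partner A shows a positive charge on N4 and a negative charge on S8. N4 is bonded to C7 and to S8. C7 carries a benzene ring, and that ring bears a difluoromethyl group at the opposite position. In partner B, chlorine is bonded to C5 and hydrogen to C6. Two bonds form, C7-C6 and S8-C5. The product holds a five-membered ring.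

The forecaster reasoned that S8 would carry most of the nucleophilic character and that C7 would be the electrophilic terminus. It expected the chlorine-bearing C5 to be the more electrophilic end of the alkyne, so the pairing of S8 with C5 and C7 with C6 should be electronically matched. The difluoromethyl group was expected to make the dipole a little more electrophilic, and the chlorine should lower the alkyne orbitals somewhat. The forecaster judged the dipole intrinsically reactive and reasoned from that toward its figure for the barrier. C7-C6 should lie in the usual range for such cycloadditions. S8-C5 should be the longer of the two in absolute terms because sulfur is a larger atom with a longer final bond. The forecaster concluded that both forming bonds should be stretched well beyond their final values and that the transition state should be early.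

Now the calculation. The path runs over a saddle point with a single imaginary frequency of 392i cm-1. The optimised structure there has a C7-C6 distance of 2.31 Å at the transition state. The forecast of 2.30 Å for C7-C6 is 0.01 Å shorter than the calculated value and counts as a hit. For the bond to sulfur it shows an S8-C5 distance of 2.77 Å. The forecast of 2.45 Å for S8-C5 is 0.32 Å shorter than the calculated value. The closed ring has a C7-C6 distance of 1.44 Å at the product end of the path and an S8-C5 distance of 1.74 Å.

Next comes the height of the climb. The level is ωB97X-D/def2-TZVP//B3LYP-D3(BJ)/def2-SVP in the gas phase and the energies are given in electronic energy, unless something else is named; a barrier is counted from the separated molecules. Keeping the structures of the saddle point and of the minima on both sides as B3LYP-D3(BJ)/def2-SVP gave them, the barrier in electronic energy above the separated molecules in the gas phase is 8.5 kcal/mol at B3LYP-D3(BJ)/def2-SVP, 8.3 kcal/mol at B3LYP-D3(BJ)/6-31G(d), 12.4 kcal/mol at M06-2X/6-31G(d), 13.5 kcal/mol at ωB97X-D/6-311+G(d,p) and 14.4 kcal/mol at ωB97X-D/def2-TZVP. The blind forecast of 13.0 kcal/mol for the barrier in electronic energy above the separated molecules at ωB97X-D/def2-TZVP//B3LYP-D3(BJ)/def2-SVP in the gas phase lies 1.4 kcal/mol under the calculated value and counts as a hit.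

The climb can be taken apart by partner. The 11.9 kcal/mol of electronic energy to distort partner A, the 8.9 kcal/mol of electronic energy to distort partner B and the electronic interaction energy of -12.3 kcal/mol between them add up to the barrier of 8.5 kcal/mol in electronic energy above the separated molecules at B3LYP-D3(BJ)/def2-SVP in the gas phase.

The frontier orbitals offer a further view of the two molecules. Partner A has the HOMO of partner A at -6.0 eV at B3LYP-D3(BJ)/def2-SVP and the LUMO of partner A at -2.3 eV at B3LYP-D3(BJ)/def2-SVP. Partner B has the HOMO of partner B at -7.5 eV at B3LYP-D3(BJ)/def2-SVP and the LUMO of partner B at 0.9 eV at B3LYP-D3(BJ)/def2-SVP. The gap from the HOMO of partner B to the LUMO of partner A at B3LYP-D3(BJ)/def2-SVP, 5.2 eV, is smaller than the gap from the HOMO of partner A to the LUMO of partner B at B3LYP-D3(BJ)/def2-SVP, 6.9 eV.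

Over the whole step the calculation arrives at a reaction energy of -88.9 kcal/mol in electronic energy between the separate, relaxed molecules of the two sides at ωB97X-D/def2-TZVP//B3LYP-D3(BJ)/def2-SVP in the gas phase.

How far have the bonds come at the saddle point? By bond order is meant the Wiberg bond order in the IAO basis, by charge the IAO charge, at B3LYP-D3(BJ)/def2-SVP. The two forming bonds appear as C7-C6 with a bond order of 0.22 at the transition state and S8-C5 with a bond order of 0.20. Two further bonds appear as C7-N4 with a bond order of 2.16 and C6-C5 with a bond order of 2.58. As for the charge, partner A has given up 0.07 e of charge at the transition state, and partner B has taken up 0.07 e of charge at the transition state. On average the two forming bonds stand at 18% of their change in bond order at the transition state. At the transition state, C7-C6 and S8-C5 are about equally far along. Along the path the bonds change in one stage. On the position of the saddle point: the blind forecast that the transition state would be early holds: the transition state is early.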